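`C[Si](C)(C)/[CH:2]=[CH:8]/[CH2:5][Si:1](F)(F)F>>C[Si](C)(C)[C@H:2]([CH:8]=[CH2:5])[Si:1](F)(F)F`

`F[Si:1](F)(F)[CH2:5]/[CH:8]=[CH:2]/c1cccnc1>>F[Si:1](F)(F)[C@@H:2](c1cccnc1)[CH:8]=[CH2:5]`

Taken from left to right as drawn, the one reaction is a 1,3-silyl shift of an allylsilane and so is the other.

The single change between the two structures is the group on C2: the trimethylsilyl member has a trimethylsilyl group there, and the 3-pyridyl member has a 3-pyridyl ring. On the left-hand side of each reaction stands an allylsilane. Si1, the silicon carrying three fluorines, is bonded to C5, a methylene carbon. C5 is singly bonded to C8, and C8 is doubly bonded to C2, the alkene carbon that holds the varied group. On the right-hand side Si1 is bonded to C2, and C5 is a methylene end, doubly bonded to C8. In both members the right-hand side has the Si1-C2 bond, which the left-hand side lacks, and the Si1-C5 bond is gone. In the same reaction C5-C8 rises to a double bond and C8-C2 drops to a single bond. The varied group sits directly on C2, one of the atoms whose bonds change, on both sides. In the left-hand structure C2 is the other end of the three-carbon chain from Si1; in the right-hand structure Si1 and the varied group share C2.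

One definition serves both members: right-hand side less left-hand side, taken between the reactant and the product, each at its lowest located minimum; the four reaction energies are computed at B3LYP-D3(BJ)/def2-SVP for the gas phase; lower means more negative or less positive, and a lower member is named only where the two differ by more than 1.0 kcal/mol; the four numbers rest on the structures optimised at B3LYP-D3(BJ)/def2-SVP, on which the harmonic frequencies are computed at the same level; the conditions behind a free energy are an ideal gas at 1 atm for each molecule, and 298.15 K. In electronic energy, -4.1 kcal/mol is computed as the reaction energy of the trimethylsilyl member, 6.0 kcal/mol as that of the 3-pyridyl member, so that the trimethylsilyl member lies 10.1 kcal/mol lower. In free energy the reaction energy of the trimethylsilyl member is -2.6 kcal/mol and that of the 3-pyridyl member 6.5 kcal/mol; the trimethylsilyl member's reaction energy is the lower of the two, by 9.1 kcal/mol. Subtracting the trimethylsilyl member's reaction energy from the 3-pyridyl member's gives the energy of a formal exchange: the 3-pyridyl member's reaction forwards, the trimethylsilyl member's backwards. Between electronic energy and free energy the shifts in reaction energy are +1.5 kcal/mol for the trimethylsilyl member, +0.5 kcal/mol for the 3-pyridyl member: the difference goes from +10.1 kcal/mol to +9.1 kcal/mol, a change of 1.0 kcal/mol. In this class, where 241 pairs of 183 reactions are counted, signs aside, the median is 0.4 kcal/mol for a reaction energy's shift and 0.4 kcal/mol for a difference's change, and 0.9 kcal/mol bounds the change in eight pairs out of ten; for the 133 pairs that can be ranked in electronic energy, the ranking in free energy is the same in 111, reversed in none and too close to call in 22; this pair is part of that count. If the pair is a new one of this class, the difference in electronic energy is kept as the estimate in free energy, with 0.9 kcal/mol either way covering eight cases out of ten; in 111 of the 133 ranked pairs the lower member stays the same; for a single reaction energy the median shift, 0.4 kcal/mol, is not above the 0.4 kcal/mol by which a difference changes; agreement between the two settings is counted; the accuracy of the harmonic treatment is a separate matter. This pair's own difference changes by 1.0 kcal/mol between the two settings, outside the rule's 0.9 kcal/mol; and the trimethylsilyl member keeps the lower reaction energy from electronic energy to free energy.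

How often such an estimate holds was counted on some computed cases of the class; for further cases it may hold less often.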